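In `C[Se@@:2](=[O:3])[CH2:9][CH:4](C#N)C#N>>C[Se:2][OH:3].N#C[C:4](C#N)=[CH2:9]`, Se2 carries a methyl group, the doubly bonded oxygen O3 and the methylene carbon C9, and the adjacent carbon C4 bears two cyano groups and the hydrogen H4. As drawn, from left to right, this step is a selenoxide syn elimination. The reactant `C[Se@@:2](=[O:3])[CH2:9][CH:4](C#N)C#N` is a single molecule that holds both O3 and H4. Two bonds break, H4-C4 and C9-Se2, and one forms, H4-O3. C4-C9 rises to a double bond. The step gives two molecules. In `C[Se:2][OH:3]`, selenium has lost C9 and keeps its methyl group, while O3 now bears the former H4 and is singly bonded to selenium. In `[CH2:9]=[C:4](C#N)C#N`, an alkene, C9 is a methylene end and C4 has lost H4.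

Measured from the reactant at its lowest located minimum, the two barriers share one level, B3LYP-D3(BJ)/def2-SVP in the gas phase, which also gave geometries and harmonic frequencies; in this class one molecule passes through the saddle point. Zero-point energy is what a molecule's vibrations keep at absolute zero; a barrier takes in its change from starting point to saddle point. A correction of -2.8 kcal/mol leads from this step's barrier of 6.5 kcal/mol in electronic energy to 3.7 kcal/mol with zero-point energy. A median correction of -3.6 kcal/mol comes from 158 counted steps of the class; the range -3.9 kcal/mol to -3.1 kcal/mol covers four of five; the step told here lies over that range. Once 3.6 kcal/mol was taken off, the electronic barrier came within the margin, 0.5 kcal/mol, of the barrier with zero-point energy in at least four of five counted steps; estimate a further step likewise. 6.5 kcal/mol less 3.6 kcal/mol leaves 2.9 kcal/mol; computed: 3.7 kcal/mol; the gap, 0.8 kcal/mol, lies outside the margin.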